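The first thought on seeing these structures concerns the pyridone and the two charged sites of the substrate: `c1c(cccc1)O[C@:6]([O-:2])(C)[NH2+:7][C@H](CC(N1c2c(cccc2)C[C@H]1C(=O)NCCCC)=O)CC.[nH:9]1[c:3](=[O:4])cccc1>>C(C[C@@H]([NH:7][C@:6](Oc1ccccc1)(C)[OH:2])CC)(=O)N1[C@@H](Cc2c1cccc2)C(=O)NCCCC.[OH:4][c:3]1[n:9]cccc1`. The forecaster pictured the neutral pyridone as a bridge across those two sites.

As drawn, O2 and N7 are both bonded to C6, which also bears a methyl group and a phenoxy group. The substrate carries a formal negative charge on O2 and a formal positive charge on N7. In the pyridone, H9 stands on N9, and O4 is bonded to C3. Between the two sides of the drawing, O2-H9 and H7-O4 form, while N7-H7 and N9-H9 break. In the products, O2 carries the former H9 and O4 carries the former H7, and neither molecule bears a formal charge. The drawing shows a proton relay via 2-pyridone which converts a zwitterionic tetrahedral adduct into the neutral one.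

The forecaster judged the charge-separated substrate to be very poorly stabilised. It argued that the alkoxide would be a strong base and the ammonium a strong acid, held only two bonds apart. Neutralisation should be strongly downhill even at the cost of the less favoured tautomer. The forecaster expected the reactants to be held together by two strong contacts and poised to collapse. Zero-point loss in the moving protons should ease the free-energy barrier further.

The forecaster reasoned that the alkoxide would be the stronger driving partner. H9 should therefore have moved further than H7 at the saddle point, with N9-H9 substantially stretched. Growing negative charge on O4 should then pull H7 off N7. The forecaster assumed that N7-H7 would be only moderately stretched beyond its value in the reactant. It thought that this proton would be activated by a strong contact with O4.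

Both geometries and energies rest on a neural network potential named OrbMol v2. Energies are gas-phase free energy (low modes after Grimme, 298 K, 1 atm), counted from the starting minimum, unless noted; at the start of the path the molecules lie together as a single complex.

How high is the step? For this relay the calculation yields a barrier that comes to 1.6 kcal/mol. The blind guess of 2.0 kcal/mol for the barrier came out 0.4 kcal/mol too high. The same relay carries a reaction energy that comes to -3.4 kcal/mol from start to end of the path, where the products remain together as one complex. The path was traced from a single starting conformer.

Next come the two bonds to oxygen that form. H7-O4 at the saddle, 1.17 Å, is shorter than O2-H9, 1.41 Å. The computed product structures have an O2-H9 distance of 1.00 Å at the path's end and an H7-O4 distance of 0.99 Å at the end of the path.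

Wiberg bond orders were taken from GFN2-xTB. The two new bonds show an O2-H9 bond order of 0.24 at the saddle point and an H7-O4 bond order of 0.48. The two bonds to hydrogen that break show an N7-H7 bond order of 0.39 and an N9-H9 bond order of 0.64. Among the carbon-oxygen bonds, the computed structure shows a C6-O2 bond order of 1.18 and an O4-C3 bond order of 1.30.

What remains is the geometry of the two breaking bonds. At N7, the reactant has N7-H7 at 1.05 Å at the reactant end of the path, and the saddle point has N7-H7 measuring 1.34 Å at the saddle point. The forecast of 1.15 Å for N7-H7 ended up 0.19 Å too short. On the pyridone side, the computation yields an N9-H9 length of 1.04 Å at the path's reactant end and an N9-H9 distance of 1.13 Å in the transition state. The forecast of 1.35 Å for N9-H9 ended up 0.22 Å too long. The potential imitates ωB97M-V with def2-TZVPD. A fit to DFT on similar steps lowered the energy of the saddle point by three tenths of a kcal/mol.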